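`CC[N:4]=[N+:3]=[N-:6].C/[CH:9]=[CH:1]/C>>CC[N:4]1[N:3]=[N:6][C@@H:1](C)[C@@H:9]1C`

`CC[N:4]=[N+:3]=[N-:6].C/[CH:1]=[CH:9]/[N+](=O)[O-]>>CC[N:4]1[N:3]=[N:6][C@@H:1](C)[C@@H:9]1[N+](=O)[O-]`

Read from left to right, both reactions drawn here are of one class: each is a 1,3-dipolar cycloaddition of an azide to an alkene.

One group is swapped between these two drawings: C9 of the alkene carries a methyl group in the methyl member and a nitro group in the nitro member. The rest of the two reactions is drawn alike. The azide partner is ethyl azide in both, a chain of three nitrogens, N4, N3 and N6, with the ethyl group on N4. The alkene partner has its double bond between C9 and C1, with a methyl group on C1. The methyl member's alkene is therefore a butene, and the nitro member's a nitropropene.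

In both reactions, two new bonds form: N4-C9 and N6-C1. C9-C1 drops to a single bond, and N4-N3 drops to a single bond. Each of these two keeps its atoms joined, so the drawings show no bond broken outright. The swapped group sits directly on C9, a reacting atom that gains a bond to N4. Each product is a ring of five atoms, N4, N3, N6, C1 and C9, with a double bond between N3 and N6. Its two ring carbons are both stereocentres as drawn, and the ring keeps the swapped group on C9.

The geometries come from B3LYP-D3(BJ)/def2-SVP for both kinds of energy, the harmonic frequencies from the same level; for either member a barrier is the height above the separated molecules; all barriers here come from one level, B3LYP-D3(BJ)/def2-SVP, in the gas phase; a gap is called only where it is larger than 1.0 kcal/mol; 298.15 K and 1 atm, ideal gas, are the conditions of the free energies; from two separated molecules a barrier in free energy also counts the free motion that is lost when the two move as one at the saddle point, which the electronic energy leaves out.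

In electronic energy the calculation gives 14.7 kcal/mol for the methyl member and 10.6 kcal/mol for the nitro member; the nitro member's is the lower by 4.1 kcal/mol.

In free energy, the methyl member has a barrier of 27.7 kcal/mol and the nitro member one of 25.4 kcal/mol, a gap of 2.3 kcal/mol with the nitro member as the lower.

From electronic energy to free energy the methyl member's barrier moves by +13.0 kcal/mol and the nitro member's by +14.8 kcal/mol; the nitro member's barrier less the methyl member's makes a gap of -4.1 kcal/mol before the change and of -2.3 kcal/mol after, a move of 1.8 kcal/mol.

Across 490 counted pairs of 505 reactions in this class, a barrier's move has a median size of 13.8 kcal/mol, a gap's move one of 0.5 kcal/mol, and eight of ten gaps move by no more than 1.0 kcal/mol; 278 of the pairs have a gap that is called in electronic energy: in free energy the order is kept in 222 of these, turned round in none and too close to call in 56; this pair is one of those counted.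

With a further pair of the class in view, carry the gap over from electronic energy to free energy unchanged and allow 1.0 kcal/mol, which covers eight cases of ten; a single barrier is another matter: its median move, 13.8 kcal/mol, is at least twice the gap's, 0.5 kcal/mol; these numbers leave aside how near the harmonic treatment comes to the truth.

For this pair the gap's move is 1.8 kcal/mol: beyond the 1.0 kcal/mol of eight in ten; and the order stands: the lower barrier is the nitro member's in electronic energy and in free energy.

How often such an estimate holds was counted on some computed cases of the class; for further cases it may hold less often.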